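At the reactant end of the path, before any bond has started to change, the molecule is a dihydrofuran: a five-membered ring of four carbons and one oxygen, with one carbon-carbon double bond and an aryl group on one carbon of that double bond. As drawn, the reaction is `FC(F)(F)c1cccc([C:1]2=[CH:6][CH2:3]O[CH2:8]2)c1>>FC(F)(F)c1cccc(-[c:1]2[cH:6][cH:3]o[cH:8]2)c1.[H][H]`. As drawn, from left to right, this step is a loss of dihydrogen from a five-membered ring (a 1,4-elimination across the ring). Going round the ring of the reactant gives the atoms in turn. C1 carries the aryl group and no hydrogen. C1 is joined by the drawn double bond to C6, which carries one hydrogen. C6 is joined to C3, a methylene carbon that holds H3 and one further hydrogen. C3 is bonded to the ring oxygen, and the oxygen to C8, a second methylene carbon that holds H8 and one further hydrogen. C8 closes the ring back to C1. C3 and C8 are therefore both attached to the ring oxygen, one on each side of it, and each is also attached to one carbon of the double bond. The aryl group is a phenyl ring with a trifluoromethyl group in the meta position relative to the bond to C1. It stands on the ring atom next to C8, and C3 lies two ring bonds away from C1. The reacting hydrogens H3 and H8 thus sit on the two carbons flanking the oxygen. In this step the H3-C3 bond breaks, the C8-H8 bond breaks, and the new H3-H8 bond forms, giving dihydrogen as the second product. Within the ring, C3-C6 rises to a double bond, C1-C8 rises to a double bond, and C6-C1 drops to a single bond. The other product is a furan that keeps the same five ring atoms. C3 and C8 each retain one hydrogen, C6 retains its own, and the aryl group remains on C1. Neither carbon-oxygen bond breaks or forms as drawn. How far have H3-C3, C8-H8 and H3-H8 come at the saddle point? Counted from the minimum at the reactant end of the path, the energies are electronic, at B3LYP-D3(BJ)/def2-SVP in the gas phase; how far a bond has come is measured by the share made of its change in Wiberg bond order from end to end of the path. 51.4 kcal/mol is the barrier, +12.6 kcal/mol the reaction energy. The saddle point in numbers: H3-H8 1.06 Å (bond order 0.42), H3-C3 1.52 Å (bond order 0.45) and C8-H8 1.50 Å (bond order 0.47). There the three forming and breaking bonds have come 48% of their way on the mean; in its class, 128 steps computed alike, the median is 47% and eight of ten lie between 45% and 55%: this step lies inside that span. Cut in two at their median reaction energy, +10.1 kcal/mol, these steps part so: the less uphill half has its saddle points at a median of 45%, the other half at 48%: in this class the bonds have come less far at the saddle points of the less uphill steps; this step is of the more uphill half. Beside two other classes computed alike, from the most downhill on, each with its median reaction energy and the median of how far the bonds have come at its saddle points: a 1,3-dipolar cycloaddition of a diazo compound to an alkyne, 233 steps: -44.0 kcal/mol, 27%; a propargyl Claisen-type [3,3]-sigmatropic rearrangement to an allene, 120 steps: -24.9 kcal/mol, 38%; this step's class, 128 steps: +10.1 kcal/mol, 47%. Within 8 points of the median of this step's class: there lie eight of ten or more of its steps, and so much a next step of the class has to allow for; less far the less uphill that next step is.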